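Student: When somebody quotes "the barrier" for this rearrangement, which number is meant?

Let us start from the drawn structure, `Fc1ccccc1[C:4]([CH2:2][O:9][CH:5]=[CH2:1])=[CH2:3]`. O9 links a vinyl group, C5 and C1, to a methylene carbon, C2. C2 is attached to C4, which carries the fluorophenyl ring and a double bond to the methylene end C3. The fluorine stands on the ring carbon next to the point of attachment. On the way to `Fc1ccccc1[C:4](=[CH2:2])[CH2:3][CH2:1][CH:5]=[O:9]`, C1-C3 forms and O9-C2 breaks. C5-O9 rises to a double bond, and so does C2-C4. C1-C5 drops to a single bond, and so does C4-C3. The six reacting atoms form a ring at the transition state, with a chair shape.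

From the structures alone, the forecaster reasoned that an aryl group on C4 should have a weak influence on the changing bonds, since C4 is neither an end of the chain nor the carbon bonded to oxygen. It thought that the ring's conjugation with a double bond would persist on both sides and in between. The forecaster judged the fluorine too remote to matter, so the barrier was expected to lie close to that of the unsubstituted parent ether. For the reaction energy, the forecaster argued that the new carbonyl group should make the step clearly exothermic, and that no conjugation would be given up.

Now a convention is needed: barriers are counted from the reactant at its lowest located minimum; unless something else is named they are given in electronic energy, in the gas phase, at ωB97M-V/def2-TZVP//B3LYP-D3(BJ)/def2-SVP. For the saddle point the calculation gives a 30.6 kcal/mol barrier in electronic energy above the reactant at its lowest located minimum at ωB97M-V/def2-TZVP//B3LYP-D3(BJ)/def2-SVP in the gas phase. On this height, the blind forecast of 28.0 kcal/mol for the barrier in electronic energy above the reactant at its lowest located minimum at ωB97M-V/def2-TZVP//B3LYP-D3(BJ)/def2-SVP in the gas phase was 2.6 kcal/mol too low. Across the whole step one finds a reaction energy in electronic energy between the separate, relaxed molecules of the two sides at ωB97M-V/def2-TZVP//B3LYP-D3(BJ)/def2-SVP in the gas phase that comes to -18.3 kcal/mol. The blind forecast of -18.0 kcal/mol for the reaction energy in electronic energy between the separate, relaxed molecules of the two sides at ωB97M-V/def2-TZVP//B3LYP-D3(BJ)/def2-SVP in the gas phase was 0.3 kcal/mol too high, which counts as a hit.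

The starting point of the count can be another one. Following the path back from the saddle point leads to a 28.6 kcal/mol barrier in electronic energy above the minimum at the reactant end of the path at ωB97M-V/def2-TZVP//B3LYP-D3(BJ)/def2-SVP in the gas phase.

Then the level can be varied: on the geometries optimised at B3LYP-D3(BJ)/def2-SVP, the saddle point's and those of the minima on both sides, the barrier in electronic energy above the reactant at its lowest located minimum in the gas phase comes to 26.1 kcal/mol at B3LYP-D3(BJ)/def2-SVP, 24.7 kcal/mol at B3LYP-D3(BJ)/def2-TZVP, 27.3 kcal/mol at PBE0-D3(BJ)/def2-TZVP and 30.6 kcal/mol at ωB97M-V/def2-TZVP. Against the geometry's own level, in electronic energy in the gas phase, the change from B3LYP-D3(BJ)/def2-SVP to B3LYP-D3(BJ)/def2-TZVP//B3LYP-D3(BJ)/def2-SVP lowers the barrier, counted from the reactant at its lowest located minimum, by 1.4 kcal/mol. With the other functional, in electronic energy in the gas phase, the change from B3LYP-D3(BJ)/def2-SVP to PBE0-D3(BJ)/def2-TZVP//B3LYP-D3(BJ)/def2-SVP raises the barrier, counted from the reactant at its lowest located minimum, by 1.2 kcal/mol.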